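Start with the two alkenes as drawn. `CC(C)=CC1CCC1` carries a cyclobutyl ring on one end of its double bond, and `COCC=C(C)C` carries a methoxymethyl group in that position. The other alkene carbon bears two methyl groups in both molecules. Each alkene meets `[N-]=[N+]=O`, and the cyclobutyl member is drawn as `[N-:5]=[N+:6]=[O:1].C[C:7](C)=[CH:8]C1CCC1>>C[C:7]1(C)[N:5]=[N:6][O:1][C@@H:8]1C1CCC1`. The methoxymethyl member is drawn as `[N-:5]=[N+:6]=[O:1].COC[CH:8]=[C:7](C)C>>COC[C@@H:8]1[O:1][N:6]=[N:5][C:7]1(C)C`. Two bonds form: O1-C8 and N5-C7. In the same step C8-C7 drops to a single bond, and O1-N6 drops to a single bond. The product has a five-membered ring. The varied group sits directly on C8, an atom that gains a bond.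

The forecaster reasoned that the barrier would depend mainly on how much electron density the alkene could offer. It reasoned that the ring bonds of the cyclobutyl group would feed density into the double bond and make C8 a better partner for O1. It expected the methoxymethyl oxygen to pull density away from the alkene and make the cycloaddition slightly harder. The forecaster expected the cyclobutyl alkene to have the lower barrier. The forecaster reasoned that two groups on the same carbon should change only the balance of push and pull, and that the gap should stay small.

The setting, unless another is named: electronic energy, ωB97M-V/def2-TZVP//B3LYP-D3(BJ)/def2-SVP, the gas phase, with a barrier measured from the separated molecules. The blind forecast that the cyclobutyl member would have the lower barrier holds: the barrier in electronic energy above the separated molecules at ωB97M-V/def2-TZVP//B3LYP-D3(BJ)/def2-SVP in the gas phase for the methoxymethyl member, 29.3 kcal/mol, is higher than that for the cyclobutyl member, 28.0 kcal/mol. As for the size of the gap, the blind forecast of 1.2 kcal/mol for the gap by which the cyclobutyl member would lie below the other, both barriers taken in electronic energy above the separated molecules at ωB97M-V/def2-TZVP//B3LYP-D3(BJ)/def2-SVP in the gas phase, came out 0.1 kcal/mol too small, which counts as a hit. For the barrier itself, the barrier in electronic energy above the separated molecules at ωB97M-V/def2-TZVP//B3LYP-D3(BJ)/def2-SVP in the gas phase of the cyclobutyl member lies 1.3 kcal/mol below that of the methoxymethyl member.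

Now to the transition states. The group stands on C8. The bond to ask about next is O1-C8, the one closing at the carbon that carries the group. The cyclobutyl member shows an O1-C8 distance of 2.12 Å at the transition state of the cyclobutyl member. The methoxymethyl member has an O1-C8 distance of 2.09 Å at the transition state of the methoxymethyl member. The other new bond, N5-C7, comes next, along with how far each bond has come. Bond orders are Wiberg bond orders in the IAO basis, at B3LYP-D3(BJ)/def2-SVP. The two members are about the same in the N5-C7 distance, the share of its change in bond order that O1-C8 has made and the share of its change in bond order that N5-C7 has made, all at the transition state. The transition state is early in both members.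

Where the step ends is the remaining question for the pair. At the product side, the reaction energy in electronic energy between the separate, relaxed molecules of the two sides at ωB97M-V/def2-TZVP//B3LYP-D3(BJ)/def2-SVP in the gas phase for the methoxymethyl member, -15.4 kcal/mol, and that for the cyclobutyl member, -15.5 kcal/mol, are about the same. One further pair of barriers completes the comparison. The cyclobutyl member comes to a barrier of 22.5 kcal/mol in electronic energy above the separated molecules at B3LYP-D3(BJ)/def2-SVP in the gas phase for the cyclobutyl member. The methoxymethyl member comes to a barrier of 23.5 kcal/mol in electronic energy above the separated molecules at B3LYP-D3(BJ)/def2-SVP in the gas phase for the methoxymethyl member.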